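`C[C:4](=[CH2:8])[C:6](F)=[CH2:2].CCC[CH:3]=[O:1]`

How high is the barrier of this step at each of four levels of theory on a shared set of optimised structures, and what does each change of level do to it?

The ring of reacting atoms at the saddle point has six members, O1, C3, C8, C4, C6 and C2, in the reaction `C[C:4](=[CH2:8])[C:6](F)=[CH2:2].CCC[CH:3]=[O:1]>>CCC[C@@H:3]1[CH2:8][C:4](C)=[C:6](F)[CH2:2][O:1]1`. As drawn, from left to right, this step is a hetero-Diels-Alder reaction of a diene with a heterodienophile. The saddle point is exo, with the propyl group as the reference group. The diene `[CH2:8]=[C:4](C)[C:6](=[CH2:2])F` has the methyl group on C4, fluorine on C6, and C8 and C2 as its methylene ends. The heterodienophile `CCC[CH:3]=[O:1]` brings the carbonyl carbon C3, which bears the propyl group, and the oxygen O1. Reading the drawing, C8-C3 forms and C2-O1 forms. C3-O1 drops to a single bond, C8-C4 drops to a single bond, C6-C2 drops to a single bond, and C4-C6 rises to a double bond, which gives `CCC[C@@H]1CC(C)=C(F)CO1`.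

The saddle point and the minima on both sides were optimised at B3LYP-D3(BJ)/def2-SVP, and every other level is a single point on those geometries. The level is B3LYP-D3(BJ)/def2-SVP in the gas phase, the energies are given in electronic energy and a barrier is counted from the separated molecules, unless something else is named. What does going from the geometry's own level to each other level do to the barrier?

The first level to take keeps the basis set of the geometry. In electronic energy in the gas phase, the change from B3LYP-D3(BJ)/def2-SVP to B3LYP/def2-SVP//B3LYP-D3(BJ)/def2-SVP raises the barrier, counted from the separated molecules, by 7.0 kcal/mol. The two remaining levels share a basis set of their own. In electronic energy in the gas phase, the change from B3LYP-D3(BJ)/def2-SVP to ωB97M-V/def2-TZVP//B3LYP-D3(BJ)/def2-SVP raises the barrier, counted from the separated molecules, by 5.9 kcal/mol. In electronic energy in the gas phase, the change from B3LYP-D3(BJ)/def2-SVP to ωB97X-D/def2-TZVP//B3LYP-D3(BJ)/def2-SVP raises the barrier, counted from the separated molecules, by 6.7 kcal/mol.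

Which barrier stands at each level? The geometry's own level carries a barrier of 24.3 kcal/mol at B3LYP-D3(BJ)/def2-SVP in the gas phase, in electronic energy, above the separated molecules. The first single point carries a barrier of 31.3 kcal/mol at B3LYP/def2-SVP//B3LYP-D3(BJ)/def2-SVP in the gas phase, in electronic energy, above the separated molecules. Next comes a barrier of 30.2 kcal/mol at ωB97M-V/def2-TZVP//B3LYP-D3(BJ)/def2-SVP in the gas phase, in electronic energy, above the separated molecules. The list closes with a barrier of 31.0 kcal/mol at ωB97X-D/def2-TZVP//B3LYP-D3(BJ)/def2-SVP in the gas phase, in electronic energy, above the separated molecules.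

What does the whole step release or cost at these four levels, taken in the same order? The geometry's own level carries a reaction energy of -26.1 kcal/mol at B3LYP-D3(BJ)/def2-SVP in the gas phase, in electronic energy, between the separate, relaxed molecules of the two sides. The first single point carries a reaction energy of -20.6 kcal/mol at B3LYP/def2-SVP//B3LYP-D3(BJ)/def2-SVP in the gas phase, in electronic energy, between the separate, relaxed molecules of the two sides. Next comes a reaction energy of -26.3 kcal/mol at ωB97M-V/def2-TZVP//B3LYP-D3(BJ)/def2-SVP in the gas phase, in electronic energy, between the separate, relaxed molecules of the two sides. The list closes with a reaction energy of -25.5 kcal/mol at ωB97X-D/def2-TZVP//B3LYP-D3(BJ)/def2-SVP in the gas phase, in electronic energy, between the separate, relaxed molecules of the two sides.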